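The forecaster could see the structures, the bonds that change, the level, the medium and what was asked. It could see no number from the calculation. The step it faced was this: `c12o[c:7]([CH:1]Cc3ccc(cc3)O[C@H]3CCNC3)[cH:5]c1cc(/C(N)=N/[H])cc2.[CH2:6]=[CH:4]C#N>>N1CC[C@@H](C1)Oc1ccc(C[C@@H:1]([c:7]2[cH:5]c3cc(ccc3o2)/C(=N/[H])N)[CH2:6][CH:4]C#N)cc1`

As drawn, the step is an addition of a carbon radical to an alkene bearing an acceptor group.

What can be read off the drawing? In the substrate, C1 carries the unpaired electron and is bonded to the ring carbon C7. C7 is bonded to the ring oxygen, and C5 is its ring neighbour. In the acrylonitrile, C6 is the methylene carbon and C4 bears the cyano group. In the product, C1-C6 is a new bond, C6-C4 has dropped to a single bond and the unpaired electron sits on C4.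

How reactive should the attacking radical be? The forecaster reasoned that the radical at C1 was conjugated through C7 with C5 and the fused ring system. It concluded that such a radical would react less readily than a simple alkyl radical. The forecaster expected bond formation to sacrifice this delocalization, and it expected the cyano group to give some stabilization back.

What should help or hinder the attack? The forecaster thought that polar charge transfer from the substrate to the acrylonitrile should help at the saddle point. The forecaster pictured C1 having to pyramidalize and twist slightly out of conjugation. The forecaster assumed that attractions between the two partners would be partly lost at the transition state, and that this loss would add to the barrier.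

Where should the transition state lie? The forecaster judged that the stabilized radical and the moderate driving force would make it somewhat later than for a reactive alkyl radical. From this the forecaster inferred one value for the barrier and one for C1-C6.

Now the calculation. Throughout, gas-phase free energy (298 K and 1 atm, low modes treated after Grimme) is meant, counted from the partners' complex. Both energies and geometries come from a neural network potential, OrbMol v2.

How high is the climb? The computation yields a 17.0 kcal/mol barrier for the attack of C1 on C6. The blind forecast of 14.0 kcal/mol for the barrier was 3.0 kcal/mol too low. The barrier counts from one arrangement and conformer of the partners, and a lower one is not ruled out.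

What does the step yield in energy? Its balance comes to a reaction energy of -5.7 kcal/mol, from the first minimum to the last.

What happens to the bonds around the reacting carbons? The alkene bond of the acrylonitrile shows C6-C4 at 1.33 Å at the reactant end, C6-C4 measuring 1.37 Å at the saddle point and C6-C4 measuring 1.49 Å at the end of the path. The link between the ring and the radical carbon has C7-C1 measuring 1.37 Å at the path's start, C7-C1 measuring 1.42 Å in the transition structure and C7-C1 measuring 1.49 Å in the path's last minimum. The ring bond beside it has C7-C5 of length 1.40 Å at the reactant end, C7-C5 measuring 1.37 Å at the saddle and C7-C5 measuring 1.35 Å at the product end.

What of the bond that forms? The optimised structures have C1-C6 at 1.55 Å at the path's product end and C1-C6 measuring 2.17 Å at the saddle point. The guess of 2.25 Å for C1-C6 turned out 0.08 Å too long. The potential was fitted to ωB97M-V/def2-TZVPD.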